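Student: How high is the barrier when the ester `CC(=O)OCCN` splits into two aldehydes, and what does the transition state look like?

Let us begin with what the forecaster could see and what stayed hidden. It had the drawn structures, the list of bonds that change, the method and the medium. It had no energy, no length and no bond order from the calculation. The labelled reaction is `C[C:1](=O)[O:6][CH2:9]CN>>NC[CH:9]=[O:6].C[CH:1]=O`. Read off the drawing, H9 starts on C9, the carbon that carries the ester oxygen O6. The bond C1-H9 forms, and the bond C9-H9 breaks. The bond C1-O6 breaks as well. What remains of the alkoxy part is `NC[CH:9]=[O:6]`, and the acetyl part, now carrying H9, is `C[CH:1]=O`. The reacting atoms C1, O6, C9 and H9 form a ring of four atoms at the transition state.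

From this the forecaster reasoned that a ring of this size would make the step costly. It argued that the hydrogen would have to bridge two carbons kept apart by the oxygen between them. It thought that the new carbonyl group on C9 could develop only as O6 gives up its bond to C1. The methyl group and the aminomethyl group were expected to matter little to the barrier. The carbonyl oxygen on C1 was thought to take up some of the shifted charge, which should keep the cost from climbing further. For the geometry, the forecaster pictured the hydrogen roughly midway between the two carbons, and it expected both partial bonds to be stretched beyond an ordinary bond from carbon to hydrogen. The bond being lost was expected to be a little shorter than the bond being made. The forecaster judged that the carbon-oxygen cleavage would be advanced by then, and it concluded that the saddle point would lie about centrally on the path.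

Now to the calculation, starting with the geometry. In the reactant the hydrogen is bound normally, with C9-H9 at 1.10 Å at the reactant end of the path. The optimised saddle point has C1-H9 at 1.38 Å at the transition state. On that distance, the forecast of 1.38 Å for C1-H9 came out exactly right, which counts as a hit. The other bond to the hydrogen appears with C9-H9 at 1.39 Å. The forecast of 1.32 Å for C9-H9 came out 0.07 Å too short, which counts as a hit. The ester bond is found with C1-O6 at 1.89 Å, against C1-O6 at 1.35 Å at the reactant end of the path.

How far have the bonds come? One convention is needed here: the bond orders are of Wiberg's kind, in the IAO basis and the charges are IAO charges, at B3LYP-D3(BJ)/def2-SVP. By that count, C1-H9 has covered 47% of the way to its product bond order at the transition state, and C9-H9 has covered 56% of the way to its product bond order. For the ester bond, C1-O6 has covered 67% of the way to its product bond order. Over the set, the three forming and breaking bonds have made 57% of their change in bond order on average. As for where the saddle point lies, the blind forecast that the transition state would be central holds: the saddle point is central.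

That leaves your question about the height. A word on the bookkeeping: barriers are counted from the minimum at the reactant end of the path; unless something else is named they are given in electronic energy, in the gas phase, at ωB97M-V/def2-TZVP//B3LYP-D3(BJ)/def2-SVP. The climb to the four-atom ring is a barrier in electronic energy above the minimum at the reactant end of the path at ωB97M-V/def2-TZVP//B3LYP-D3(BJ)/def2-SVP in the gas phase that comes to 77.1 kcal/mol. Against this number, the blind forecast of 73.0 kcal/mol for the barrier in electronic energy above the minimum at the reactant end of the path at ωB97M-V/def2-TZVP//B3LYP-D3(BJ)/def2-SVP in the gas phase came out 4.1 kcal/mol too low.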